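The ring of atoms in which the bonds change holds five atoms at the saddle point, and all five can be picked out of the reaction as drawn: `CCOC(=O)[N-:1]/[N+:3](C)=[N:2]/C.CC(=O)[C:9]#[CH:6]>>CCOC(=O)[N:1]1[N:3](C)[N:2](C)[C:9](C(C)=O)=[CH:6]1`.

As drawn, from left to right, this step is a 1,3-dipolar cycloaddition of an azimine to an alkyne.

Which atoms does each molecule bring to that ring? The molecule `CCOC(=O)[N-:1]/[N+:3](C)=[N:2]/C` brings a chain of three nitrogens: N1, N3 and N2. N3 stands in the middle, joined to N1 by a single bond and to N2 by a double bond. The molecule `CC(=O)[C:9]#[CH:6]` brings the two carbons of its triple bond, C9 and C6.

Where do the formal charges stand? N1 carries the negative charge and N3 the positive one. N2 carries none, and neither does any atom of the alkyne. In the drawn product, every nitrogen is neutral.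

What sits on the reacting atoms? N1 bears an ethoxycarbonyl group, bonded to it through the carbonyl carbon. N3 and N2 each bear a methyl group. C9 bears an acetyl group, also bonded through its carbonyl carbon, and C6 bears a hydrogen atom. Each of the five atoms carries one such substituent.

Which bonds form? Two: N2-C9 and N1-C6. The methyl-bearing nitrogen at the end of the chain thereby joins the carbon with the acetyl group, and the nitrogen with the ethoxycarbonyl group joins the carbon with the hydrogen atom.

Which bonds change without forming? No bond breaks. N2-N3 drops to a single bond, and C9-C6 drops to a double bond. N1-N3 is drawn single on both sides of the arrow. The carbonyl groups of the ethoxycarbonyl and acetyl substituents are drawn unchanged.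

What comes out? The product is `CCOC(=O)[N:1]1[N:3](C)[N:2](C)[C:9](C(C)=O)=[CH:6]1`, a single ring of five members: three nitrogens in a row and two carbons joined by a double bond. The ethoxycarbonyl group stays on N1, the two methyl groups stay on N3 and N2, the acetyl group stays on C9, and the hydrogen atom stays on C6. Every atom of the two molecules is found in this one product.

At B3LYP-D3(BJ)/def2-SVP in the gas phase: electronic energies, counted from the complex of the two partners; a bond's progress is the share made of its change in Wiberg bond order between the path's two ends. This step's barrier is 10.7 kcal/mol and its reaction energy -57.6 kcal/mol. At the saddle point N2-C9 measures 2.59 Å (bond order 0.18) and N1-C6 measures 1.89 Å (bond order 0.46). There the two forming bonds have come 28% of their way on the mean; in its class, 158 steps computed alike, the median is 30% and eight of ten lie between 28% and 32%: this step lies at the lower edge of that span, within a point of its end. Cut in two at their median reaction energy, -51.5 kcal/mol, these steps stand so: the more downhill half has its saddle points at a median of 29%, the other half at 30%: within a point of each other: in this class the two halves do not part; this step is of the more downhill half. Its class beside two others computed alike, in the order of their median reaction energies; each gives that median and the median of how far the bonds have come at the saddle points: this step's class, 158 steps: -51.5 kcal/mol, 30%; a retro-Diels-Alder loss of an alkene from a bicyclooctadiene to an arene, 43 steps: -10.3 kcal/mol, 50%; a [1,5]-sigmatropic hydrogen shift, 508 steps: -3.4 kcal/mol, 49%. A next step of this step's class has 2 points to allow for around the class's median: eight of ten or more of its steps keep within that.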